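`F[CH2:5][C:6][Cl:8]`

One bond has to be made, H5-C6, and one has to be broken, H5-C5, in `F[CH2:5][C:6][Cl:8]>>F/[CH:5]=[CH:6]/[Cl:8]`. As drawn, from left to right, this step is a 1,2-shift of hydrogen in a singlet carbene. Read the drawing the way you would read any scheme on a group meeting slide, atom by atom. On the left, C6 holds just two bonds, one to C5 and one to Cl8. Its neighbour C5 is a saturated carbon with four bonds: one to fluorine, one to C6, one to H5 and one to a second hydrogen. On the right, the former H5 sits on C6, the second hydrogen stays on C5, and C5-C6 rises to a double bond. The fluorine stays on C5 and Cl8 stays on C6, so neither halogen moves, and every atom on the left turns up again on the right. Each carbon on the right carries one hydrogen and one halogen. So the drawing comes down to one hydrogen, H5, changing carbons.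

What a drawing leaves open is the price of that move and the way the atoms travel on it. Numbers are needed for that, and they need a stated basis. Unless something else is named, an energy here is an electronic energy at B3LYP-D3(BJ)/def2-SVP in the gas phase, and a barrier is counted from the minimum at the reactant end of the path. For the bonds, the charges are IAO charges and the bond orders are of Wiberg's kind, in the IAO basis.

Look at H5 and its two carbons, C5 and C6. In the calculation, 27% into the stretch of the path in which the bonds change, the electronic energy at B3LYP-D3(BJ)/def2-SVP in the gas phase stands at 6.9 kcal/mol above the minimum at the reactant end of the path; H5-C6 is 1.62 Å long (bond order 0.19), H5-C5 is 1.17 Å long (0.72).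

Where does the transition state lie? The transition state lies at 51% of the stretch of the path in which the bonds change. How high is it? The calculation gives a barrier in electronic energy above the minimum at the reactant end of the path at B3LYP-D3(BJ)/def2-SVP in the gas phase that comes to 10.5 kcal/mol. Right next to it stands a barrier in electronic energy above the minimum at the reactant end of the path at ωB97M-V/def2-TZVP//B3LYP-D3(BJ)/def2-SVP in the gas phase that comes to 10.8 kcal/mol.

How far have H5-C6 and H5-C5 moved at the transition state? The two forming and breaking bonds have made 44% of their change in bond order at the transition state, on average: by that measure (under 40% early, over 60% late) it is central; where it lies on the way, in per cent of the stretch, is another measure. Along the path the bonds change in one stage.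

On the other side of the saddle point, the atoms to look at are again H5, C5 and C6. On the computed path, 98% into the stretch of the path in which the bonds change, the electronic energy at B3LYP-D3(BJ)/def2-SVP in the gas phase stands at 18.4 kcal/mol below the minimum at the reactant end of the path; H5-C6 is 1.14 Å long (bond order 0.88), H5-C5 is 1.75 Å long (0.05).

The point at 98% of that stretch is not the path's end: its energy stands 42.8 kcal/mol above the minimum at the product end of the path. The step carries a -61.2 kcal/mol reaction energy in electronic energy between the minima at the two ends of the path at B3LYP-D3(BJ)/def2-SVP in the gas phase.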